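Notes to self on `C[CH2:7][N+:2](=[O:4])[C:1]1=[C:3]([O-])[CH2:8]1>>C[CH2:7][C:3](=O)[C:1]([N:2]=[O:4])=[CH2:8]`. On seeing the structures, the forecaster thought of an alkyl shift from nitrogen to carbon joined to a ring opening.

What the drawing shows, read by me. The reactant `C[CH2:7][N+:2](=[O:4])[C:1]1=[C:3]([O-])[CH2:8]1` has a three-membered ring made of C1, C3 and C8. C1 carries the positively charged N2, which bears O4 and the ethyl group through C7. C3 carries the negatively charged oxygen. In the product `C[CH2:7][C:3](=O)[C:1]([N:2]=[O:4])=[CH2:8]` both formal charges are gone. C7-C3 forms, C7-N2 breaks and C3-C8 breaks. The reacting atoms C7, N2, C1, C3 and C8 make up a ring of five atoms at the saddle point.

Now the forecaster's reasoning toward the barrier. The forecaster reasoned that the opening of the small ring and the quenching of the two charges would pull the reaction toward the product. It reasoned that the cationic nitrogen should weaken the bond to the ethyl carbon. Against that, the forecaster argued that alkyl groups should migrate reluctantly compared with hydrogen, and that the migrating carbon would find the two centres poorly aligned. The forecaster concluded that the barrier would be neither small nor extreme once these two sides were weighed.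

On the geometry, the forecaster pictured the bond from the ethyl carbon to nitrogen as stretched but not gone. The new bond to the ring carbon was expected to be still long. The forecaster judged that breaking and forming would both be partial, so it expected a central transition state.

The RGD1 data set reports no path followed from this saddle point at a DFT level; it assigned the saddle point to this reaction with a trained classifier. The saddle point and the energies are the set's: electronic energies at B3LYP-D3/TZVP in the gas phase, each side as the set optimised it. Ours, at B3LYP-D3(BJ)/def2-SVP on the set's geometries, are the bond orders (Wiberg, IAO basis) and the IAO charges.

I look at the geometry of the saddle point before any energy. The calculation gives 2.26 Å for C7-C3 and 2.01 Å for C7-N2 and 2.46 Å for C3-C8 at the transition state. The bond orders that go with the migrating carbon are a C7-C3 bond order of 0.26 and a C7-N2 bond order of 0.44. For the ring bond the calculation gives a C3-C8 bond order of 0.13. On how far each has come: C7-C3 has made 26% of its change in bond order, and C7-N2 has made 52% of its change in bond order. For the ring bond, C3-C8 has made 83% of its change in bond order. As an overall measure, the three forming and breaking bonds have made 54% of their change in bond order on average. The calculation also gives a synchronicity of 0.73 at the transition state. Two other bonds show an N2-O4 bond order of 1.56 at the transition state and a C1-C8 bond order of 1.55.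

Next the energies. The calculation gives a barrier above the reactant that comes to 40.8 kcal/mol. The two sides differ by a -23.9 kcal/mol reaction energy. For the way back the calculation gives a 64.7 kcal/mol reverse barrier above the product.

Now item by item. On the new bond: the blind forecast of 2.25 Å for C7-C3 at the transition state is 0.01 Å shorter than the calculated value and counts as a hit. On the bond to nitrogen: the forecast of 1.95 Å for C7-N2 is 0.06 Å shorter than the calculated value and counts as a hit. On the look of the saddle point: the blind forecast that the transition state would be central holds: the transition state is central. On the height: the blind forecast of 29.0 kcal/mol for the barrier lies 11.8 kcal/mol under the calculated value.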